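Three drawn bonds are at stake in this reaction: `C[S@@+]([O-])c1cn([C@@H]2O[C@H](CO)[C@@H:6]([O:8][C:9](C)=[O:4])[CH2:1]2)c(=O)[nH]c1=O>>C[C:9]([OH:4])=[O:8].C[S@@+]([O-])c1cn([C@@H]2O[C@H](CO)[CH:6]=[CH:1]2)c(=O)[nH]c1=O`. O4-H1 forms, while O8-C6 and C1-H1 break. This is a loss of acetic acid from an acetate.

What surrounds the reacting atoms? The central ring of the reactant has five atoms: four carbons and one oxygen. C6 and C1 are neighbours in it. C6 carries the acetate through O8, and its other ring neighbour bears a hydroxymethyl group. A second ring, of six atoms with two nitrogens, is bonded to the central ring through one of those nitrogens. The other neighbour of C1 is the ring carbon that holds this nitrogen. The second ring also carries a sulfur atom with a methyl group and an oxygen, the sulfur drawn with a formal plus charge and the oxygen with a formal minus charge.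

Which atom receives H1? In the acetate, C9 holds a methyl group, O8 and the carbonyl oxygen O4, and O4 is the atom that bonds to the former H1. In the products, C9-O4 becomes a single bond, C9-O8 turns into a double bond, and C6-C1 becomes a double bond within the ring.

How long are the bonds that break? They appear as O8-C6 measuring 1.44 Å at the reactant end of the path and C1-H1 measuring 1.09 Å at the start of the path.

And what do the three drawn bonds measure at the transition state? The saddle point shows an O4-H1 distance of 1.26 Å and O8-C6 at 1.93 Å and C1-H1 at 1.35 Å. The new bond appears in the acid as O4-H1 measuring 0.97 Å at the product end.

How far has each bond changed? To judge this, note that bond orders are of Wiberg's kind, taken from GFN2-xTB. The three drawn bonds stand with O4-H1 with a bond order of 0.40 in the transition state, O8-C6 with a bond order of 0.39 and C1-H1 with a bond order of 0.42. Within the acetate and the ring, the calculation gives C9-O4 with a bond order of 1.42, C9-O8 with a bond order of 1.46 and C6-C1 with a bond order of 1.34.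

What is the barrier? OrbMol v2 (a neural network potential) supplied both geometries and energies. The potential approximates ωB97M-V in def2-TZVPD. The electronic energies were corrected by a small network taught on related steps at the potential's target DFT level. Throughout, barriers count from the reactant-side minimum, as gas-phase electronic energy. The calculation arrives at a barrier of 46.6 kcal/mol. One starting conformer stands behind the barrier.

Where does the step finish? It closes with a 9.8 kcal/mol reaction energy between the path's two minima, with the products still together as one complex. The electronic energies include no zero-point energy, and a hydrogen moves in this step.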